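`C[C:4]#[C:1]C.C[B:9](C)[Br:5]`

I start with the groups. C1 and C4 each carry one methyl group. B9 carries two methyl groups and Br5. C1 and C4 are joined by a triple bond. The step as drawn: `C[C:4]#[C:1]C.C[B:9](C)[Br:5]>>C/[C:4](=[C:1](\C)[Br:5])[B:9](C)C`. As drawn, from left to right, this step is a haloboration of an alkyne, boron and the halogen adding to one side over four centres. I read the changes off the drawing. C4-B9 forms. C1-Br5 forms. B9-Br5 breaks. So two bonds form and one breaks. In the product, C4 and C1 are joined by a double bond.

What should this cost? The forecaster reasoned that the empty orbital on B9 would attack the triple bond. It expected positive charge to build on C1 and the leaving bromine to intercept it. It thought the methyl groups on the alkyne would stabilise that charge and make the triple bond a better donor. The forecaster argued that the methyl groups on boron would make B9 a poorer acceptor. It reasoned that the polarisation would therefore come harder. It also expected a cost from the linear alkyne having to bend in a four-membered cyclic transition state. The forecaster judged that these costs would fix the barrier.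

What about the energy of the whole step? The forecaster reasoned that a boron-bromine bond and the weaker pi component would be lost. It expected a strong carbon-boron bond and a carbon-bromine bond in exchange. It thought conjugation between the double bond and the empty boron orbital would help too. The forecaster concluded that the step should be exothermic.

Now I need the height of the saddle point. Energies are given in electronic energy at ωB97M-V/def2-TZVP//B3LYP-D3(BJ)/def2-SVP in the gas phase, unless something else is named, and a barrier is counted from the separated molecules. I begin with a barrier in electronic energy above the separated molecules at ωB97M-V/def2-TZVP//B3LYP-D3(BJ)/def2-SVP in the gas phase that comes to 11.7 kcal/mol. The blind forecast of 22.0 kcal/mol for the barrier in electronic energy above the separated molecules at ωB97M-V/def2-TZVP//B3LYP-D3(BJ)/def2-SVP in the gas phase came out 10.3 kcal/mol too high.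

Zero-point energy is my next stop. Here I get a barrier in electronic energy with zero-point energy above the separated molecules at ωB97M-V/def2-TZVP//B3LYP-D3(BJ)/def2-SVP in the gas phase that comes to 13.3 kcal/mol. For enthalpy I get a barrier in enthalpy above the separated molecules at ωB97M-V/def2-TZVP//B3LYP-D3(BJ)/def2-SVP in the gas phase that comes to 12.2 kcal/mol.

The quantity of activation that sets a rate is the gap between the saddle point and the starting molecules once their thermal motion is counted. I reach a barrier in free energy (harmonic, 1 atm) above the separated molecules at ωB97M-V/def2-TZVP//B3LYP-D3(BJ)/def2-SVP in the gas phase that comes to 26.2 kcal/mol. Going from electronic energy to free energy (harmonic, 1 atm) at B3LYP-D3(BJ)/def2-SVP in the gas phase raises the barrier, counted from the separated molecules, by 14.5 kcal/mol.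

The low modes are next. That gives a barrier in free energy (low modes after Grimme, 1 atm) above the separated molecules at ωB97M-V/def2-TZVP//B3LYP-D3(BJ)/def2-SVP in the gas phase that comes to 25.6 kcal/mol.

The standard state remains. Here comes a barrier in free energy (harmonic, 1 M) above the separated molecules at ωB97M-V/def2-TZVP//B3LYP-D3(BJ)/def2-SVP in the gas phase that comes to 24.3 kcal/mol. Then comes a barrier in free energy (low modes after Grimme, 1 M) above the separated molecules at ωB97M-V/def2-TZVP//B3LYP-D3(BJ)/def2-SVP in the gas phase that comes to 23.7 kcal/mol.

Where does the step lead? I find a reaction energy in electronic energy between the minima at the two ends of the path at ωB97M-V/def2-TZVP//B3LYP-D3(BJ)/def2-SVP in the gas phase that comes to -4.9 kcal/mol. I also note a reaction energy in electronic energy between the minima at the two ends of the path at B3LYP-D3(BJ)/def2-SVP in the gas phase that comes to -6.5 kcal/mol. I take a reaction energy in electronic energy between the separate, relaxed molecules of the two sides at ωB97M-V/def2-TZVP//B3LYP-D3(BJ)/def2-SVP in the gas phase that comes to -9.8 kcal/mol. The blind forecast of -28.0 kcal/mol for the reaction energy in electronic energy between the separate, relaxed molecules of the two sides at ωB97M-V/def2-TZVP//B3LYP-D3(BJ)/def2-SVP in the gas phase came out 18.2 kcal/mol too low.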